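`C[Si](C)(C)[C:2](=[CH2:9])[CH2:7][O:1][S@@:3](C)=O>>C[Si](C)(C)[C:2]([CH2:9][S@:3](C)(=O)=[O:1])=[CH2:7]`

`C[S@:3](=O)[O:1][CH2:7][C:2](c1cccnc1)=[CH2:9]>>C[S@@:3](=O)([CH2:9][C:2](c1cccnc1)=[CH2:7])=[O:1]`

Read from left to right, both reactions drawn here are of one class: each is a [2,3] rearrangement of an allyl sulfinate to an allyl sulfone.

In both reactions the reacting skeleton is built alike: sulfur S3 bears a methyl group and an oxo oxygen, S3 is joined through O1 to the methylene carbon C7, C7 is bonded to C2, and C2 carries the terminal methylene carbon C9 by a double bond. In both, C9-S3 forms and C7-O1 breaks. As drawn, C9-C2 drops to a single bond, C2-C7 rises to a double bond, and O1-S3 rises to a double bond. At the transition state the reacting atoms S3, O1, C7, C2 and C9 form a ring of five atoms. The one group that is changed stands on C2: the trimethylsilyl member has there its trimethylsilyl group, bonded through silicon, and the 3-pyridyl member has its 3-pyridyl group, a pyridine ring bonded through a ring carbon. C2 itself forms and breaks no bond, and it stands next to C7, where a bond breaks, and next to C9, where one forms. Each product is an allyl methyl sulfone: S3 carries two oxygens, its methyl group and C9, and C7 is the terminal methylene carbon of the new double bond to C2.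

Both kinds of energy are computed on one set of geometries, optimised at B3LYP-D3(BJ)/def2-SVP, with the harmonic frequencies from there; for either member a barrier is the height above the reactant at its lowest located minimum; the level and the medium stay the same throughout: B3LYP-D3(BJ)/def2-SVP, in the gas phase; gaps of 1.0 kcal/mol or less are left uncalled; a free energy here means 298.15 K and an ideal gas at 1 atm for every molecule.

In electronic energy one finds a barrier of 33.7 kcal/mol for the trimethylsilyl member and of 35.7 kcal/mol for the 3-pyridyl member; the trimethylsilyl member's is the lower by 2.0 kcal/mol.

The trimethylsilyl member's barrier stands at 33.5 kcal/mol and the 3-pyridyl member's at 35.2 kcal/mol in free energy; the trimethylsilyl member's is the lower by 1.7 kcal/mol.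

With the change of the kind of energy the trimethylsilyl member's barrier moves by -0.2 kcal/mol and the 3-pyridyl member's by -0.5 kcal/mol; the 3-pyridyl member's barrier less the trimethylsilyl member's makes a gap of +2.0 kcal/mol before the change and of +1.7 kcal/mol after, a move of 0.3 kcal/mol.

Among 97 counted pairs that 65 reactions of the class form, the median size of a barrier's move is 0.5 kcal/mol, that of a gap's move 0.7 kcal/mol; 1.4 kcal/mol or less is the move of eight gaps in ten; among the 66 pairs with a called gap in electronic energy the order is the same in free energy for 44, the other way round for none and too close to call for 22; this pair is among those counted.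

Should a further pair of this class come up, the gap in free energy is usually found within 1.4 kcal/mol of the gap in electronic energy; a single barrier moves no further here than a gap: 0.5 kcal/mol in the median against 0.7 kcal/mol; these numbers leave aside how near the harmonic treatment comes to the truth.

The gap of this pair moves by 0.3 kcal/mol, which lies within the 1.4 kcal/mol that covers eight cases of ten; and the order stands: the lower barrier is the trimethylsilyl member's in electronic energy and in free energy.

How often such an estimate holds was counted on some computed cases of the class; for further cases it may hold less often.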